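`C#[C:5][CH2:3][NH:9]C(C)=O`

On C3 of the secondary amide `C#[C:5][CH2:3][NH:9]C(C)=O` sit two hydrogens, the ethynyl group through its inner carbon C5, and the amide nitrogen N9, which bears one hydrogen and the acetyl group; the reaction as drawn is `C#[C:5][CH2:3][NH:9]C(C)=O>>[H]/[C-:3]=[NH+:9]/C(C)=O.C#[CH:5]`. In this step a carbon-hydrogen bond forms, a carbon-carbon bond breaks, a carbon-hydrogen bond breaks and a carbon-nitrogen single bond becomes a double bond; the steps of its class, steps that start from one molecule, taken from two public data sets and computed anew, all share this pattern of bonds between the same elements. Membership goes by the changing bonds and by which of them share an atom, not by what else the molecule bears; the largest member has 10 non-hydrogen atoms. The acetyl group joins N9 through its carbonyl carbon, which also bears a methyl group. The ethynyl group ends in a terminal carbon bearing one hydrogen, one bond beyond C5, and the reactant as drawn carries no formal charge. H3, one of the two hydrogens on C3, passes to the alkyne carbon C5: C3-H3 breaks and C5-H3 forms. C3-C5 breaks in the same step, and the one molecule parts into two. At the saddle point C3, C5 and H3 form a ring, with N9 outside it. C3-N9 rises to a double bond. One product is acetylene, `C#[CH:5]`, where C5 now bears the former H3. The other is `[H]/[C-:3]=[NH+:9]/C(C)=O`, in which C3 now bears a single hydrogen and a formal negative charge, and N9 a formal positive charge beside its hydrogen and the acetyl group. The geometries come from B3LYP-D3(BJ)/def2-SVP; the barriers, electronic energies in the gas phase, count from the minimum at the reactant end of the path. This step's barrier reads 94.0 kcal/mol at M06-2X/def2-TZVP and 92.1 kcal/mol at ωB97M-V/def2-TZVP, a move by -1.9 kcal/mol. The class's own record, 94 steps computed alike: a median move of -0.3 kcal/mol, eight of ten from -1.1 kcal/mol to +1.1 kcal/mol: this step lies under the lower end of that span. A small median move, -0.3 kcal/mol: the allowance is what to mind; for a next step computed alike expect the barrier at ωB97M-V/def2-TZVP within 1.4 kcal/mol of its barrier at M06-2X/def2-TZVP plus the class's median: it held in eight of ten or more of these steps. On this step itself the barrier at M06-2X/def2-TZVP lies 1.9 kcal/mol from the one at ωB97M-V/def2-TZVP; the median added brings it to 93.7 kcal/mol, 1.6 kcal/mol away: outside the allowance. This step is one of the 94 steps counted.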